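Which bonds have to change in `C[S@@:8]([CH2:6][CH3:1])=[N:5]S(=O)(=O)c1cccc(F)c1>>[CH2:1]=[CH2:6].C[S:8][NH:5]S(=O)(=O)c1cccc(F)c1`, and how is the barrier of that step to be read?

H1-C1 and C6-S8 have to break, and H1-N5 has to form. The step drawn here, read from left to right, is a syn elimination of a sulfilimine over five centres, the nitrogen taking the beta hydrogen, giving an alkene and a sulfenamide.

Look at the reactant, `[CH3:1][CH2:6][S@:8](C)=[N:5]S(=O)(=O)c1cccc(F)c1`, a neutral molecule built around the sulfur atom S8. S8 carries three different groups, a methyl group, an ethyl group and N5, and it is drawn with a defined configuration. The ethyl group is attached through its methylene carbon C6, and its terminal methyl carbon C1 bears H1 and two further hydrogens. N5 is doubly bonded to S8 and singly bonded to a sulfonyl sulfur, which bears two oxygens and an aryl ring. That ring is a benzene ring with a fluorine at the meta position relative to the sulfonyl group. N5 bears no hydrogen in the reactant. H1 changes partner from C1 to N5, two atoms that share no bond in the reactant: C1 is linked to N5 through C6 and S8.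

C1-C6 rises to a double bond, and the two carbons leave as ethene, `C=C`. The other product, `C[S:8][NH:5]S(=O)(=O)c1cccc(F)c1`, has the new N-H bond at N5, which is now singly bonded to S8, and S8 now bears two groups.

Both barriers count from the reactant at its lowest located minimum, at B3LYP-D3(BJ)/def2-SVP, with geometries and harmonic frequencies of that level, as an ideal gas at 298.15 K and 1 atm; in this class one molecule passes through the saddle point. From electronic to Gibbs free energy a barrier adds three changes: zero-point energy, thermal enthalpy, and entropy times minus the temperature. A barrier of 19.7 kcal/mol in free energy stands beside this step's electronic barrier of 23.1 kcal/mol: the correction is -3.4 kcal/mol. 95 of this class's steps give a median correction of -3.6 kcal/mol; their middle four fifths span -4.2 kcal/mol to -3.1 kcal/mol; the step told here lies inside that range. The electronic barrier of a further step, lowered by 3.6 kcal/mol, estimates the barrier in free energy; the margin, 0.6 kcal/mol, was enough for at least four in five counted steps. For this step the median correction gives 19.5 kcal/mol, the computed barrier 19.7 kcal/mol: a gap of 0.2 kcal/mol, inside the margin. B3LYP-D3(BJ)/def2-SVP puts this step's electronic barrier too low: on the same geometries ωB97M-V/def2-TZVP gives 35.6 kcal/mol.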